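Start with what sits on the reacting carbons. In the diene `Cl[C:2]1=[CH:3][CH:7]=[CH:5]CC1`, C2 carries a chlorine atom and a ring methylene group, while C5 at the other end carries only a hydrogen and the other ring methylene group. The ring as drawn has six atoms. In the alkene `NC(=O)[CH:4]=[CH2:9]`, C4 bears the primary amide group and C9 is a plain methylene end.

The product `NC(=O)[C@@H:4]1[C@:2]2(Cl)CC[C@@H:5]([CH:7]=[CH:3]2)[CH2:9]1` tells which ends meet. C2-C4 forms, so the carbon with the chlorine becomes joined to the carbon with the amide. C5-C9 forms at the other end. C2-C3, C7-C5 and C4-C9 each drop to a single bond, and C3-C7 rises to a double bond.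

At the saddle point the reacting atoms form a ring of six atoms, with the diene s-cis and the approach exo. The structures of this saddle point and of the minima on both sides were optimised at B3LYP-D3(BJ)/def2-SVP. How high is the barrier there, and what does each other level make of it on these same structures?

As a convention, energies are given in electronic energy at B3LYP-D3(BJ)/def2-SVP in the gas phase, unless something else is named, and a barrier is counted from the separated molecules.

The dispersion term comes up as one question by itself: at B3LYP-D3(BJ)/def2-SVP, in electronic energy, the D3(BJ) dispersion term lowers the barrier, counted from the separated molecules, by 12.4 kcal/mol.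

Next the basis set with this same method: going from B3LYP-D3(BJ)/def2-SVP to B3LYP-D3(BJ)/def2-TZVP//B3LYP-D3(BJ)/def2-SVP, in electronic energy in the gas phase, raises the barrier, counted from the separated molecules, by 5.2 kcal/mol. Then the other methods, one at a time. In the calculation, going from B3LYP-D3(BJ)/def2-SVP to M06-2X/def2-TZVP//B3LYP-D3(BJ)/def2-SVP, in electronic energy in the gas phase, raises the barrier, counted from the separated molecules, by 7.0 kcal/mol. Likewise, going from B3LYP-D3(BJ)/def2-SVP to ωB97M-V/def2-TZVP//B3LYP-D3(BJ)/def2-SVP, in electronic energy in the gas phase, raises the barrier, counted from the separated molecules, by 8.1 kcal/mol. Finally, going from B3LYP-D3(BJ)/def2-SVP to ωB97X-D/6-311+G(d,p)//B3LYP-D3(BJ)/def2-SVP, in electronic energy in the gas phase, raises the barrier, counted from the separated molecules, by 8.0 kcal/mol.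

What are the barriers themselves, level by level? Computed as single points, keeping the structures of the saddle point and of the minima on both sides as B3LYP-D3(BJ)/def2-SVP gave them, the barrier in electronic energy above the separated molecules in the gas phase is 8.8 kcal/mol at B3LYP-D3(BJ)/def2-SVP, 21.2 kcal/mol at B3LYP/def2-SVP, 14.0 kcal/mol at B3LYP-D3(BJ)/def2-TZVP, 15.7 kcal/mol at M06-2X/def2-TZVP, 16.9 kcal/mol at ωB97M-V/def2-TZVP and 16.7 kcal/mol at ωB97X-D/6-311+G(d,p).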